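In `O=[N+]([O-])c1ccc([C:4]([O:1][CH2:2][CH:6]=[CH2:7])=[CH2:5])cc1>>O=[N+]([O-])c1ccc([C:4](=[O:1])[CH2:5][CH2:7][CH:6]=[CH2:2])cc1` the atom C4 carries O1, the methylene end C5 and the 4-nitrophenyl group. In `CNC(=O)[C:4]([O:1][CH2:2][CH:6]=[CH2:7])=[CH2:5]>>CNC(=O)[C:4](=[O:1])[CH2:5][CH2:7][CH:6]=[CH2:2]` the same atoms stand around C4, and the group on C4 is methylcarbamoyl. The allyl chain on O1 is the same in both, and the one change is that group. In each reaction C5-C7 forms and O1-C2 breaks, while C4-O1 and C2-C6 rise to double bonds and C4-C5 and C6-C7 drop to single bonds. The varied group therefore sits on no atom of either the forming or the breaking bond. It stands next to both, on the atom that links O1 to C5.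

What should this change do to the barrier? From the structures the forecaster reasoned that O1 would take up negative charge at the transition state, and that a group on C4 able to accept electron density should lower the barrier. It expected the 4-nitrophenyl group to do this through its extended conjugation. The forecaster judged the methylcarbamoyl group a weaker acceptor because the amide nitrogen would donate into its own carbonyl. The forecaster concluded that the 4-nitrophenyl member would have the lower barrier, and it guessed a clear gap between the two.

For the energies, the level is ωB97M-V/def2-TZVP//B3LYP-D3(BJ)/def2-SVP in the gas phase, the energies are given in electronic energy and a barrier is counted from the reactant at its lowest located minimum, unless something else is named. On the ranking of the two members, the blind forecast that the 4-nitrophenyl member would have the lower barrier does not hold: the barrier in electronic energy above the reactant at its lowest located minimum at ωB97M-V/def2-TZVP//B3LYP-D3(BJ)/def2-SVP in the gas phase for the 4-nitrophenyl member, 29.4 kcal/mol, is higher than that for the methylcarbamoyl member, 28.0 kcal/mol. The blind forecast of 2.0 kcal/mol for the gap by which the 4-nitrophenyl member would lie below the other, both barriers taken in electronic energy above the reactant at its lowest located minimum at ωB97M-V/def2-TZVP//B3LYP-D3(BJ)/def2-SVP in the gas phase, came out 3.4 kcal/mol too large.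

How do the two barriers stand in the calculation? Read from the 4-nitrophenyl member to the methylcarbamoyl member, the barrier in electronic energy above the reactant at its lowest located minimum at ωB97M-V/def2-TZVP//B3LYP-D3(BJ)/def2-SVP in the gas phase of the methylcarbamoyl member lies 1.4 kcal/mol below that of the 4-nitrophenyl member.

What do the transition states look like? By bond order is meant the Wiberg bond order in the IAO basis, by charge the IAO charge, at B3LYP-D3(BJ)/def2-SVP. The group stands on C4, bonded to O1 and to C5. The bonds to ask about are O1-C2, on the side of O1, and then C5-C7, on the side of C5. At the transition state of the methylcarbamoyl member, O1-C2 is further along than C5-C7. Across both transition states, the two members are about the same in the mean share of their change in bond order that the two forming and breaking bonds have made, the charge on C5, the charge on O1, the charge on C2 and the charge on C7, all at the transition state.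

How evenly do the two bonds change? On this point, the synchronicity at the transition state of the methylcarbamoyl member, 0.76, is smaller than that at the transition state of the 4-nitrophenyl member, 0.82.

Where does the step end? It ends in the ketones `C=CCCC(=O)c1ccc([N+](=O)[O-])cc1` and `C=CCCC(=O)C(=O)NC`. For these two, the reaction energy in electronic energy between the reactant and the product, each at its lowest located minimum at ωB97M-V/def2-TZVP//B3LYP-D3(BJ)/def2-SVP in the gas phase for the 4-nitrophenyl member, -19.7 kcal/mol, and that for the methylcarbamoyl member, -19.7 kcal/mol, are about the same.

Turning back to the barriers, the barrier in electronic energy above the reactant at its lowest located minimum at B3LYP-D3(BJ)/def2-SVP in the gas phase for the 4-nitrophenyl member, 24.2 kcal/mol, and that for the methylcarbamoyl member, 23.3 kcal/mol, are about the same.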